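Student: What does this open-chain diazo compound become when its two ends meet, and what becomes of its reaction energy once it is corrected?

Tutor: Let us read the groups off the drawing, starting from the reaction as written: `COC(=O)[C:3](/[CH:4]=[N:5]/C(F)F)=[N+:9]=[N-:6]>>COC(=O)[c:3]1[cH:4][n:5](C(F)F)[n:6][n:9]1`. As drawn, from left to right, this step is a ring closure of an alpha-diazoimine to a 1,2,3-triazole. On the left stands an open chain with two functions on neighbouring carbons. C3 is the diazo carbon and carries the methyl ester group. Its diazo unit runs through N9, which bears the formal positive charge, to the terminal N6, which bears the formal negative charge. C4 is the imine carbon, with one hydrogen, and it is joined to N5 by a double bond. N5 is the imine nitrogen and carries the difluoromethyl group. The chain between the two ends runs N5, C4, C3, N9, N6. On the right stands a triazole, a five-membered ring of two carbons and three nitrogens, with the formal charges gone. The new bond is N5-N6, and it closes the ring. Written with localised double bonds, the ring shows that N5-C4 and C3-N9 each drop to a single bond and C4-C3 rises to a double bond.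

Energies, geometries and harmonic frequencies alike come from B3LYP-D3(BJ)/def2-SVP, gas phase; for both reaction energies the reactant side's energy is taken off the product side's: a difference between the reactant and the product, each at its lowest located minimum; in this class one molecule becomes another. The electronic reaction energy of this step, -10.0 kcal/mol, becomes -8.4 kcal/mol with zero-point energy: the correction amounts to +1.6 kcal/mol. With the count of molecules unchanged no vibration is won from free motion or lost to it; each vibration holds zero-point energy even at absolute zero, and the correction comes from how stiff the vibrations are on either side. For the 14,077 computed steps of whatever class in which one molecule becomes another, the largest with 26 non-hydrogen atoms, the median correction is 0.0 kcal/mol, four in five from -0.9 kcal/mol to +1.8 kcal/mol; where no class is known, nothing is added to the electronic reaction energy; keep a margin of 1.8 kcal/mol. In this class by itself 92 steps are counted: a median correction of +2.1 kcal/mol, with four in five from +1.8 kcal/mol to +2.5 kcal/mol; the step told here stands under that range. The class's rule gives a further step's reaction energy with zero-point energy as its electronic reaction energy plus 2.1 kcal/mol, give or take 0.4 kcal/mol, as far as that range reaches from the median; such a margin covers the correction alone and says nothing of how accurate either reaction energy is. Worked on this step, the rule by the count of molecules keeps -10.0 kcal/mol; computed: -8.4 kcal/mol; 1.6 kcal/mol apart, inside the count's margin of 1.8 kcal/mol. By the class's median, -10.0 kcal/mol plus 2.1 kcal/mol, the estimate for this step is -7.9 kcal/mol: a gap of 0.5 kcal/mol to the computed -8.4 kcal/mol, outside the class's margin of 0.4 kcal/mol; of the two the class's rule lands nearer.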